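`CC(C)/[CH:3]=[S+:2]/[O-:4].N#Cc1cccc([C:9]#[CH:6])c1`

C3 carries an isopropyl group and one hydrogen and is joined to S2, which bears O4; S2 has a formal positive charge and O4 a formal negative one. On the alkyne, C9 carries a benzene ring with a cyano group in the meta position, and C6 carries one hydrogen. The reaction as drawn is `CC(C)/[CH:3]=[S+:2]/[O-:4].N#Cc1cccc([C:9]#[CH:6])c1>>CC(C)[C@H:3]1[S:2][O:4][C:9](c2cccc(C#N)c2)=[CH:6]1`.

As drawn, from left to right, this step is a 1,3-dipolar cycloaddition of a sulfine (a thiocarbonyl oxide) to an alkyne.

What must change? The bonds C3-C6 and O4-C9 form, C3-S2 drops to a single bond, and C6-C9 drops from a triple to a double bond. The product holds a ring of five atoms: C3, S2, O4, C9 and C6.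

What might one foresee from the structures? The forecaster judged the sulfine to be a moderately reactive partner. The forecaster reasoned that an alkyne should react less readily than an alkene because of poorer orbital overlap in the transition state and the loss of linearity. The isopropyl group should add some cost at C3. The forecaster reasoned that two pi bonds traded for two sigma bonds should carry the step downhill. It expected the weak sulfur-oxygen bond left in the ring to temper that gain.

How high is the barrier? The level is ωB97M-V/def2-TZVP//B3LYP-D3(BJ)/def2-SVP in the gas phase and the energies are given in electronic energy, unless something else is named; a barrier is counted from the separated molecules. The calculation gives a barrier of 20.4 kcal/mol in electronic energy above the separated molecules at ωB97M-V/def2-TZVP//B3LYP-D3(BJ)/def2-SVP in the gas phase. The blind forecast of 20.0 kcal/mol for the barrier in electronic energy above the separated molecules at ωB97M-V/def2-TZVP//B3LYP-D3(BJ)/def2-SVP in the gas phase lies 0.4 kcal/mol under the calculated value and counts as a hit.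

What becomes of that number as the kind of energy changes? With zero-point energy the count arrives at a barrier of 21.0 kcal/mol in electronic energy with zero-point energy above the separated molecules at ωB97M-V/def2-TZVP//B3LYP-D3(BJ)/def2-SVP in the gas phase. The enthalpy count stands at a barrier of 20.8 kcal/mol in enthalpy above the separated molecules at ωB97M-V/def2-TZVP//B3LYP-D3(BJ)/def2-SVP in the gas phase. Harmonic free energy yields a barrier of 32.8 kcal/mol in free energy (harmonic, 1 atm) above the separated molecules at ωB97M-V/def2-TZVP//B3LYP-D3(BJ)/def2-SVP in the gas phase.

The treatment of low modes after Grimme places the entropy of each vibration between that of a harmonic oscillator and that of a free rotor, the softer vibrations standing closer to the rotor, while zero-point energy and enthalpy stay harmonic. Under this treatment the count reaches a barrier of 34.6 kcal/mol in free energy (low modes after Grimme, 1 atm) above the separated molecules at ωB97M-V/def2-TZVP//B3LYP-D3(BJ)/def2-SVP in the gas phase. A change of standard state leaves a barrier of 32.7 kcal/mol in free energy (low modes after Grimme, 1 M) above the separated molecules at ωB97M-V/def2-TZVP//B3LYP-D3(BJ)/def2-SVP in the gas phase.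

From where is the climb counted? A second starting point brings a barrier of 26.5 kcal/mol in electronic energy above the complex of the two partners at ωB97M-V/def2-TZVP//B3LYP-D3(BJ)/def2-SVP in the gas phase. The free-energy count from the same complex comes to a barrier of 27.8 kcal/mol in free energy (low modes after Grimme, 1 M) above the complex of the two partners at ωB97M-V/def2-TZVP//B3LYP-D3(BJ)/def2-SVP in the gas phase.

Where does the step lead? The path ends with a -48.5 kcal/mol reaction energy in electronic energy between the minima at the two ends of the path at ωB97M-V/def2-TZVP//B3LYP-D3(BJ)/def2-SVP in the gas phase. The separate molecules show a -54.7 kcal/mol reaction energy in electronic energy between the separate, relaxed molecules of the two sides at ωB97M-V/def2-TZVP//B3LYP-D3(BJ)/def2-SVP in the gas phase. The blind forecast of -36.0 kcal/mol for the reaction energy in electronic energy between the separate, relaxed molecules of the two sides at ωB97M-V/def2-TZVP//B3LYP-D3(BJ)/def2-SVP in the gas phase lies 18.7 kcal/mol over the calculated value.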